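The problem concerns the fragmentation `[H]/N=[C:8](/[C:3](C)=O)[CH2:9][C:1](=O)C#N>>N=[C:8]=[CH2:9].C[C:3](=O)[C:1](=O)C#N`, in which one molecule gives two. How high is the barrier, and which of C1-C3 and C9-C1 is further along at the transition state? The convention for the answer is this: barriers are counted from the reactant as the data set optimised it on its own; unless something else is named they are given in electronic energy, in the gas phase, at B3LYP-D3/TZVP. The energies are the RGD1 data set's own, at B3LYP-D3/TZVP; the set assigned the saddle point to this reaction with a trained classifier and reports no path followed from it at a DFT level; bond orders and charges are ours, at B3LYP-D3(BJ)/def2-SVP on the data set's geometries.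

Which bonds change? In the reactant `[H]/N=[C:8](/[C:3](C)=O)[CH2:9][C:1](=O)C#N`, the imine carbon C8 carries the acetyl carbon C3 and the methylene carbon C9. C9 in turn carries the acyl carbon C1, which bears an oxygen and the cyano group. In the products, C8 and C9 stay with the nitrogen in `N=[C:8]=[CH2:9]`, while C3 and C1 sit side by side in `C[C:3](=O)[C:1](=O)C#N`. So C1-C3 forms, C9-C1 breaks and C3-C8 breaks. C9-C8 rises to a double bond.

What kind of transition state does this ask for? C3, C8, C9 and C1 are the four reacting atoms, and the new bond closes them into a ring of four.

What would one expect for the barrier from the structures alone? The forecaster reasoned that a four-centre exchange of single bonds is geometrically awkward and electronically poorly matched, so the climb should be costly. It reasoned that the substituents should help somewhat. The forecaster pictured the nitrogen lone pair pushing toward C8 to assist loss of the acetyl group. It thought that the oxygen and the cyano group on C1 would make that carbon ready to accept C3.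

For the climb the calculation gives a 79.1 kcal/mol barrier in electronic energy at B3LYP-D3/TZVP in the gas phase (above the reactant as the data set optimised it on its own). On the height of the barrier: the blind forecast of 48.0 kcal/mol for the barrier in electronic energy at B3LYP-D3/TZVP in the gas phase (above the reactant as the data set optimised it on its own) came out 31.1 kcal/mol too low.

How do the two sides compare in energy? The calculation gives a 32.1 kcal/mol reaction energy in electronic energy at B3LYP-D3/TZVP in the gas phase (between the molecules of the two sides, each as the data set optimised it on its own). For the way back it gives a reverse barrier in electronic energy at B3LYP-D3/TZVP in the gas phase (above the separate products, each as the data set optimised it on its own) that comes to 47.0 kcal/mol.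

What should the ring look like at the saddle point? The forecaster expected a tight four-centre arrangement. It reasoned that the forming bond would be stretched beyond a normal single bond, and that the breaking bond from C8 to the acetyl carbon would be slightly longer than the forming one.

The computed geometry has C1-C3 at 2.04 Å and C9-C1 at 1.57 Å and C3-C8 at 2.44 Å at the transition state. On the forming bond: the forecast of 2.05 Å for C1-C3 came out 0.01 Å too long, which counts as a hit. On the breaking bond at C8: the forecast of 2.10 Å for C3-C8 came out 0.34 Å too short.

How far has each bond changed at the saddle point? A word on terms comes here: by bond order is meant the Wiberg bond order in the IAO basis, by charge the IAO charge, at B3LYP-D3(BJ)/def2-SVP on the data set's geometries. On the acetyl carbon's two bonds the calculation says that C3-C8 has made 83% of its change in bond order at the transition state, and C1-C3 has made 46% of its change in bond order. For the remaining breaking bond, C9-C1 has made 11% of its change in bond order. The calculation also gives a bond order of 1.11 for C9-C8.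

Which of the two bonds in the question has come further? At the transition state, C9-C1 is less advanced than C1-C3. For the ring as a whole the calculation gives a synchronicity of 0.61 at the transition state.

The answer: a barrier of 79.1 kcal/mol in electronic energy at B3LYP-D3/TZVP in the gas phase (above the reactant as the data set optimised it on its own); C1-C3 further along than C9-C1 at the transition state.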